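I look at the molecule before anything changes. It is `C=CO[C@](C)(N)O`, and with labels it reads `C[C@@:3](N)([OH:1])[O:5][CH:4]=[CH2:6]`. I take it atom by atom. C3 is a carbon with four different neighbours. It holds a methyl group, an amino group, the hydroxyl oxygen O1 and the ether oxygen O5. O5 is the bridge to a vinyl group. It is bonded to C4, and C4 is doubly bonded to the methylene carbon C6. There is no ring anywhere. Two oxygens sit on one carbon, and one of them is tied to an alkene carbon. I note that and fix the bookkeeping of the labels.

An atom keeps its label through the whole chain. Among like atoms of a molecule, which one carries a label on is our convention, no finding. From the first structure to the last, by the labels: C4-O1 and C3-C6 are there at the end and were not at the start; C3-O1 was there at the start and is not at the end; C4-O5 breaks and forms again on the way.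

What lies between the two ends? How high is each saddle point? How far has each changing bond come there? I leave these open and work step by step.

I take the first step. In step 1 C4-O1 forms and C4-O5 and C3-O1 break. I read that off the drawing. In the reactant O1 sits on C3. In the products O1 sits on C4. O5 makes the opposite trade: it lets go of C4 and keeps C3. C3-O5 rises to a double bond. That gives two molecules. One is `CC(N)=O`, with labels `C[C:3](N)=[O:5]`: C3 with its methyl group, its amino group and O5 as a carbonyl oxygen. The other is `C=CO`, with labels `[OH:1][CH:4]=[CH2:6]`: the vinyl group, now with the hydroxyl oxygen O1 on C4. The double bond from C4 to C6 is drawn as it was.

What does the saddle point look like? The reacting atoms O1, C3, O5 and C4 form a ring of four atoms there. The optimised structure has C4-O1 at 1.72 Å and C4-O5 at 1.79 Å and C3-O1 at 1.64 Å at the saddle point of step 1. How much bond is in each of these contacts? A word on the measure comes in here: bond orders are Wiberg bond orders in the IAO basis and charges are IAO charges, at B3LYP-D3(BJ)/def2-SVP on the data set's geometries. I read C4-O1 with a bond order of 0.56 at the saddle point of step 1, C4-O5 with a bond order of 0.49 and C3-O1 with a bond order of 0.61. Beside them stands C3-O5 with a bond order of 1.16.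

Now the height of this step.

A barrier counts from the side before its step, each molecule optimised on its own; all energies are electronic energies, without zero-point or thermal corrections, at B3LYP-D3/TZVP in the gas phase. The RGD1 data set reports no path followed from any of these saddle points at a DFT level: it tied each to its reaction by a trained classifier; the energies, at B3LYP-D3/TZVP, are the set's; the bond orders and charges, at B3LYP-D3(BJ)/def2-SVP on its geometries, are ours.

The calculation gives a barrier of 64.4 kcal/mol for step 1. The way back has a reverse barrier of 71.4 kcal/mol for step 1. Between the two sides I have a reaction energy of -7.0 kcal/mol for step 1.

I commit to that and turn to the second step. The two molecules just drawn are its reactants. In step 2 C3-C6 and O5-C4 form. I place the labels. C6 is the methylene carbon of the vinyl group. C3 is the carbonyl carbon. O5 is the carbonyl oxygen. C4 is the alkene carbon that bears O1. Each of the two double bonds has one atom in each new bond. C4-C6 drops to a single bond. C3-O5 drops to a single bond. A ring closes, and I count it: C3, O5, C4, C6, four atoms. The product is `C[C@]1(N)C[C@H](O)O1`, with labels `C[C@@:3]1(N)[O:5][C@@H:4]([OH:1])[CH2:6]1`. I read it. It is a four-membered ring with one oxygen in it. C3 has its methyl group and its amino group. C4 has the hydroxyl oxygen O1 and one hydrogen. C6 is a ring methylene between C3 and C4. Two stereocentres are drawn, C3 and C4.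

At the saddle point the reacting atoms C3, C6, C4 and O5 form a ring of four atoms. The computed geometry shows C3-C6 at 2.01 Å and O5-C4 at 1.96 Å at the saddle point of step 2. Which of the two new bonds has the greater bond order there? The answer is C3-C6 with a bond order of 0.45 and O5-C4 with a bond order of 0.34. For the other two ring bonds I find C4-C6 with a bond order of 1.20 and C3-O5 with a bond order of 1.15.

For the climb the result is a barrier of 51.6 kcal/mol for step 2. The way back has a reverse barrier of 45.0 kcal/mol for step 2. The step comes with a reaction energy of 6.6 kcal/mol for step 2.

The last side is reached. How does the whole profile look when I lay the two steps end to end?

This chain is our joining of separate entries of the data set: one entry's product side is the next entry's reactant side, and its energies in the two entries agree within 0.05 kcal/mol. Whether a molecule would take this road is not something that the numbers say.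

I put everything on one scale. For the middle side I have the products of step 1 lying 7.0 kcal/mol below the starting molecule. On the top of the profile: the highest point of this chain is the saddle point of step 1, 64.4 kcal/mol above the starting molecule. For the second saddle point: the saddle point of step 2 lies 44.6 kcal/mol above the starting molecule: the products of step 1 lie 7.0 kcal/mol below the starting molecule, and step 2's barrier of 51.6 kcal/mol comes on top of that. On the last side: this chain ends about level with the starting molecule: the two differ by 0.4 kcal/mol. On the two steps set side by side: judged by electronic energy, step 1 is the slowest step of this chain: its barrier, 64.4 kcal/mol, is the largest, and it is also the largest rise to any later saddle point.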